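What could the forecaster see, and what stayed hidden from it? It could see the structures and the bonds that change, and it could see no number. The reaction as drawn is `C/[CH:4]=[N:8]/N.N/[CH:5]=[N:7]/O>>C[C@@H:4]1[N:7](O)[C@H:5](N)[N:8]1N`. Of the two molecules, partner A is `C/[CH:4]=[N:8]/N`, which bears C4 and N8, and partner B is `N/[CH:5]=[N:7]/O`, which bears C5 and N7. Partner A carries a methyl group on C4 and an amino group on N8, and these two atoms share a carbon-nitrogen double bond. Partner B carries an amino group on C5 and a hydroxy group on N7, and these two atoms share a carbon-nitrogen double bond as well. The new bonds are C4-N7 and N8-C5. The product holds a ring of four atoms, in the sequence C4, N7, C5, N8, and both C4-N8 and C5-N7 drop to a single bond there. The drawing leaves three things open: how high the barrier stands, how long the forming bonds are at the transition state, and where that transition state lies on the path.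

The forecaster reasoned that a concerted closure of two double bonds would be disfavored by the orbitals. It expected separated charge to go without stabilization around the molecules. Its barrier was thought to rest on those two costs. The forecaster reasoned that the amino group on N8 should make that nitrogen a good lone-pair donor. The forecaster reasoned that the hydroxy group on N7 should withdraw density, and that C5 should be the electrophilic site. The forecaster expected N8 to reach C5 first, with C4-N7 closing only afterward. It expected N8-C5 to be the shorter contact at the transition state, and it expected C4-N7 to stay long. The forecaster judged that one bond well formed and the other barely started would put the transition state in the middle of the path.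

What has to be established first is that a single saddle connects the two ends. The calculation locates a structure with a single imaginary frequency of 1080i cm-1, and the path has a single stage. In the motion across that saddle, C4-N7 makes up 60% of the stretching of the two forming bonds in the imaginary mode, and N8-C5 makes up 40% of the stretching of the two forming bonds in the imaginary mode.

How long are the forming bonds? The optimised structure has C4-N7 at 1.87 Å at the transition state. The forecast of 2.30 Å for C4-N7 was 0.43 Å too long. The second contact comes out as N8-C5 at 2.12 Å. The forecast of 1.90 Å for N8-C5 was 0.22 Å too short. What do finished bonds look like by comparison? The ring has C4-N7 at 1.48 Å at the product end of the path and N8-C5 at 1.48 Å.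

Distances alone say nothing certain about bonding, so a second measure is needed. Here, by bond order is meant the Wiberg bond order in the IAO basis, by charge the IAO charge, at B3LYP-D3(BJ)/def2-SVP. The computed structure has C4-N7 with a bond order of 0.46 at the transition state and N8-C5 with a bond order of 0.26. The two original double bonds appear as C4-N8 with a bond order of 1.28 and C5-N7 with a bond order of 1.13. How much of the change is done? C4-N7 has made 48% of its change in bond order, and N8-C5 has made 28% of its change in bond order. The two forming bonds have made 38% of their change in bond order on average. And the place of this structure on the path? The blind forecast that the transition state would be central does not hold: the transition state is early.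

Which way does charge run? Partner B has given up 0.18 e of charge at the transition state, and partner A has taken up 0.18 e of charge at the transition state. On the orbital side, the gap from the HOMO of partner B to the LUMO of partner A at B3LYP-D3(BJ)/def2-SVP, 6.1 eV, is smaller than the gap from the HOMO of partner A to the LUMO of partner B at B3LYP-D3(BJ)/def2-SVP, 6.9 eV.

What remains is the cost, and cost needs a convention: unless something else is named, an energy here is an electronic energy at ωB97M-V/def2-TZVP on geometries from B3LYP-D3(BJ)/def2-SVP in the gas phase, and a barrier is counted from the complex of the two partners. Bending the first molecule takes 14.9 kcal/mol of electronic energy to distort partner A into its transition-state shape at B3LYP-D3(BJ)/def2-SVP in the gas phase. Bending the second takes 16.5 kcal/mol of electronic energy to distort partner B into its transition-state shape at B3LYP-D3(BJ)/def2-SVP in the gas phase. Next comes an electronic interaction energy of 25.1 kcal/mol between the two distorted partners at the transition state at B3LYP-D3(BJ)/def2-SVP in the gas phase. The step as a whole carries a reaction energy of 5.3 kcal/mol in electronic energy between the minima at the two ends of the path at ωB97M-V/def2-TZVP//B3LYP-D3(BJ)/def2-SVP in the gas phase.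

How high is the climb, then? One answer is a 56.4 kcal/mol barrier in electronic energy above the separated molecules at B3LYP-D3(BJ)/def2-SVP in the gas phase. The other answer is a 62.7 kcal/mol barrier in electronic energy above the complex of the two partners at ωB97M-V/def2-TZVP//B3LYP-D3(BJ)/def2-SVP in the gas phase. The blind forecast of 40.0 kcal/mol for the barrier in electronic energy above the complex of the two partners at ωB97M-V/def2-TZVP//B3LYP-D3(BJ)/def2-SVP in the gas phase was 22.7 kcal/mol too low.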